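Which groups sit at the reacting atoms of this one molecule? In `C[CH:7]([OH:6])[CH:5](C)C[CH:2]=[O:9]` a hydroxyl group, O6-H6, sits on C7, which also bears a methyl group. Next door, C5 bears a methyl group of its own, and a methylene links C5 to the aldehyde carbon C2, which is double-bonded to O9. The step as drawn is `C[CH:7]([OH:6])[CH:5](C)C[CH:2]=[O:9]>>C[CH:7]=[O:6].C[CH:5]1C[CH:2]1[OH:9]`.

What changes in this step is this: a carbon-carbon bond forms, a hydrogen-oxygen bond forms, a carbon-carbon bond breaks, a hydrogen-oxygen bond breaks, a carbon-oxygen single bond becomes a double bond and a carbon-oxygen double bond becomes a single bond; the class of this step holds steps that start from one molecule, taken from two public data sets and computed anew, that share one pattern of such changes with it. The sorting looks at the changing bonds and at which of them share an atom, at nothing beyond in the molecule; the members hold up to 10 non-hydrogen atoms.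

Which atoms do these changes join and part? H6 passes from one oxygen to the other: O6-H6 breaks and O9-H6 forms. In the carbon chain, C7-C5 breaks and C5-C2 forms. C7-O6 rises to a double bond, and C2-O9 drops to a single bond. At the saddle point the reacting atoms C7, O6, H6, O9, C2 and C5 form a ring of six atoms.

What comes out of it? Two molecules leave the step. One is the aldehyde `C[CH:7]=[O:6]`, with O6 now the carbonyl oxygen on C7. The other is `C[CH:5]1C[CH:2]1[OH:9]`, with a new three-membered carbon ring made of C5, the methylene and C2, and with C2 now bearing the hydroxyl group O9-H6.

Barriers from the minimum at the reactant end of the path, in electronic energy, in the gas phase, on geometries optimised at B3LYP-D3(BJ)/def2-SVP.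

59.4 kcal/mol at B3LYP/def2-SVP, 59.6 kcal/mol at B3LYP-D3(BJ)/def2-SVP: this step's barrier moves by +0.2 kcal/mol between the two. Among the 178 steps of its class computed alike the median move is -0.9 kcal/mol; between -1.9 kcal/mol and 0.0 kcal/mol lie eight of ten: this step lies over the upper end of that span. The class's median move, -0.9 kcal/mol, is smaller than the allowance, so it is the allowance that counts; for a next step of this class computed alike, add the class's median to its barrier at B3LYP/def2-SVP and allow 1.0 kcal/mol either way for the barrier at B3LYP-D3(BJ)/def2-SVP: it held in eight of ten or more of these steps. Left as it stands, this step's 59.4 kcal/mol at B3LYP/def2-SVP lies 0.2 kcal/mol from its barrier at B3LYP-D3(BJ)/def2-SVP; adding the median gives 58.5 kcal/mol and leaves 1.1 kcal/mol: outside the allowance; on this step the median added makes the miss larger, not smaller. This step is itself among the 178 steps counted.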